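Student: In `C=CCOc1ccccc1F`, what happens, bond by bond, when the allyl group moves from the oxygen onto the ring carbon that carries the fluorine?

Tutor: Start with what the drawing shows. The labelled reaction is `F[c:13]1[c:10]([O:2][CH2:7][CH:6]=[CH2:1])[cH:11][cH:8][cH:3][cH:4]1>>F[C@:13]1([CH2:1][CH:6]=[CH2:7])[C:10](=[O:2])[CH:11]=[CH:8][CH:3]=[CH:4]1`. O2 links the ring carbon C10 to the methylene carbon C7 of the allyl group. From C7 the chain runs through C6 to the terminal alkene carbon C1. Next to C10 in the six-membered ring sits C13, and C13 bears the fluorine. In the product `[CH2:7]=[CH:6][CH2:1][C@:13]1(F)[CH:4]=[CH:3][CH:8]=[CH:11][C:10]1=[O:2]` C13 has four substituents: the fluorine, the allyl chain and its two ring neighbours.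

Now the bonds. C13-C1 forms, and O2-C7 breaks. C10-O2 rises to a double bond, so the ether oxygen ends as a carbonyl oxygen. In the chain, C7-C6 rises to a double bond and C6-C1 drops to a single bond. The allyl group is thus turned end for end: the carbon that was bound to oxygen becomes the new alkene terminus. The transition state has the chair shape.

What would one expect from the structures alone? A forecaster who saw only these reasoned that a pericyclic rearrangement of this kind should pass through one transition state with no intermediate, so the bonds should change in a single stage. It reasoned that the cost should come from giving up the aromatic stabilisation of the ring, and that the fluorine on the receiving carbon should offer no real electronic help. From this the forecaster guessed a value for the barrier. On the sequence, the forecaster thought that the oxygen lone pairs and the developing carbonyl would stabilise a somewhat dissociative arrangement, and that the new bond to the fluorinated carbon would form reluctantly; O2-C7 was therefore expected to change before C13-C1. The forecaster judged that the dienone should lie above the ether in energy, and it concluded that the transition state should be central.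

Two conventions come next, then the path. For the energies, what follows is electronic energy at B3LYP-D3(BJ)/def2-SVP in the gas phase wherever nothing else is named, with each barrier counted from the minimum at the reactant end of the path. For the bonds, by bond order is meant the Wiberg bond order in the IAO basis, by charge the IAO charge.

Look at the two ends of the allyl chain near the reactant end: 4% into the stretch of the path in which the bonds change, the electronic energy at B3LYP-D3(BJ)/def2-SVP in the gas phase stands at 11.7 kcal/mol above the minimum at the reactant end of the path; C13-C1 is 2.61 Å long (bond order 0.04), O2-C7 is 1.56 Å long (0.83). Keep your eye on the same two distances and go on to the top of the path. There the calculation finds a barrier in electronic energy above the minimum at the reactant end of the path at B3LYP-D3(BJ)/def2-SVP in the gas phase that comes to 32.4 kcal/mol. A single-point energy on the same geometries yields a barrier in electronic energy above the minimum at the reactant end of the path at ωB97M-V/def2-TZVP//B3LYP-D3(BJ)/def2-SVP in the gas phase that comes to 38.7 kcal/mol. On the height of the climb, the blind forecast of 32.0 kcal/mol for the barrier in electronic energy above the minimum at the reactant end of the path at B3LYP-D3(BJ)/def2-SVP in the gas phase came out 0.4 kcal/mol too low, which counts as a hit.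

Where does this top lie? In the computed path the transition state comes at 55% of the stretch of the path in which the bonds change. The blind forecast that the transition state would be central holds: judged by how far the bond changes have come, the transition state is central.

Do the two bonds go at an equal pace? The bond orders say that O2-C7 is half changed at 36% of the stretch of the path in which the bonds change, while C13-C1 is half changed at 64% of that stretch. As for the sequence, the blind forecast that O2-C7 would change before C13-C1 along the path holds: along the path C13-C1 lags behind O2-C7. Regarding the course of the whole change, the forecast that the path would run in one stage holds: along the path the bonds change in one stage.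

Finally, look at C13 and at the oxygen near the product end: 96% into the stretch of the path in which the bonds change, the electronic energy at B3LYP-D3(BJ)/def2-SVP in the gas phase stands at 18.8 kcal/mol above the minimum at the reactant end of the path; C13-C1 is 1.65 Å long (bond order 0.85), O2-C7 is 2.52 Å long (0.04).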